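Problem. The reaction is `C[C@@:8](N)([OH:6])[CH:5]=O>>C[C:8](N)=[O:6].O=[CH2:5]`, in which one molecule gives two. How high is the barrier, and is the transition state early, central or late? Unless something else is named, an energy here is an electronic energy at B3LYP-D3/TZVP in the gas phase, and a barrier is counted from the reactant as the data set optimised it on its own. The RGD1 data set gives the energies, at B3LYP-D3/TZVP; ours, on the set's geometries, are the bond orders and charges, at B3LYP-D3(BJ)/def2-SVP; the set assigned the saddle point to this reaction with a trained classifier, and it reports no path followed from it at a DFT level.

Solution. The reactant `C[C@@:8](N)([OH:6])[CH:5]=O` has a quaternary carbon, C8, that bears a methyl group, an amino group, the hydroxyl group with O6 and H6, and the formyl carbon C5. The products are the amide `C[C:8](N)=[O:6]` and formaldehyde, `[CH2:5]=O`. Setting the two sides next to each other gives the list of changes. C8-C5 breaks, which separates the formyl group from the rest. O6-H6 breaks, and C5-H6 forms, which puts the hydroxyl hydrogen on the formyl carbon. C8-O6 rises to a double bond, the carbonyl group of the amide. The atoms H6, O6, C8 and C5 are the only ones involved, and at the saddle point they form a ring of four atoms.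

Three questions remain open. What does the four-membered ring look like at the saddle point? How far has each of the changing bonds come there? What does such an arrangement cost in energy?

On the geometry, the calculation gives lengths of 1.98 Å for C5-H6 and 1.01 Å for O6-H6 and 2.73 Å for C8-C5 at the transition state. For the second question a definition is needed: by bond order is meant the Wiberg bond order in the IAO basis, by charge the IAO charge, at B3LYP-D3(BJ)/def2-SVP on the data set's geometries. The carbon-carbon bond is taken up here, and the calculation finds that C8-C5 has made 84% of its change in bond order at the transition state. For the two bonds to the hydrogen, O6-H6 has made 25% of its change in bond order, and C5-H6 has made 18% of its change in bond order. The two breaking bonds can be set side by side: the bond order of C8-C5 at the transition state, 0.15, is smaller than that of O6-H6, 0.65. The bond that becomes the carbonyl group shows a bond order of 1.16 for C8-O6 at the transition state. How is the charge spread over the two carbon atoms of the breaking bond? The calculation places 0.43 e on C8 and -0.18 e on C5. Where does the saddle point stand between the two sides when the bonds are averaged? The calculation finds that the three forming and breaking bonds have made 42% of their change in bond order on average, and the transition state is central.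

Now the energies. For the forward direction the calculation gives a barrier in electronic energy at B3LYP-D3/TZVP in the gas phase (above the reactant as the data set optimised it on its own) that comes to 63.4 kcal/mol. The balance between the two sides is a reaction energy in electronic energy at B3LYP-D3/TZVP in the gas phase (between the molecules of the two sides, each as the data set optimised it on its own) that comes to -2.0 kcal/mol. For the addition of formaldehyde to the amide, the way back, the calculation gives a reverse barrier of 65.4 kcal/mol in electronic energy at B3LYP-D3/TZVP in the gas phase (above the separate products, each as the data set optimised it on its own).

The answer: a barrier of 63.4 kcal/mol in electronic energy at B3LYP-D3/TZVP in the gas phase (above the reactant as the data set optimised it on its own); a central transition state.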